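What barrier does the calculation give for the step `O=[C:3]1[CH:8]=[C:9](c2ccncc2)[C@@H:1]1F>>O=[C:3]=[CH:8]/[C:9](c1ccncc1)=[CH:1]\F`, and how far does that number differ from one level of theory to another?

The bonds can be read straight from the drawing. C3-C1 breaks, and that is the one bond lost; no new bond forms between atoms that were apart. C3-C8 rises to a double bond, C9-C1 rises to a double bond, and C8-C9 drops to a single bond. On the left, C3, C8, C9 and C1 make a four-membered ring, with the oxygen on C3, the pyridyl group on C9 and the fluorine on C1. On the right, the same four carbons stand in an open chain, and C3 is doubly bonded both to its oxygen and to C8. The pyridine ring takes no part in the bond changes. As drawn, from left to right, this step is an electrocyclic ring opening of a cyclobutenone to a vinylketene.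

The saddle point and the minima on both sides were optimised at B3LYP-D3(BJ)/def2-SVP, and every other level here is a single point on those geometries. Two things are open. What does each of the other levels do to the barrier, and by how much? And on which side of zero does the energy of the whole step fall at each level? Barriers are counted from the reactant at its lowest located minimum; unless something else is named they are given in electronic energy, in the gas phase, at B3LYP-D3(BJ)/def2-SVP.

The shifts come now, one functional after another and one basis set after another. To begin, set against B3LYP-D3(BJ)/def2-SVP, M06-2X/def2-TZVP//B3LYP-D3(BJ)/def2-SVP raises the barrier, counted from the reactant at its lowest located minimum, by 2.2 kcal/mol, both in electronic energy in the gas phase. Next in line, set against B3LYP-D3(BJ)/def2-SVP, PBE0-D3(BJ)/def2-SVP//B3LYP-D3(BJ)/def2-SVP raises the barrier, counted from the reactant at its lowest located minimum, by 2.7 kcal/mol, both in electronic energy in the gas phase. Third, set against B3LYP-D3(BJ)/def2-SVP, ωB97X-D/def2-SVP//B3LYP-D3(BJ)/def2-SVP raises the barrier, counted from the reactant at its lowest located minimum, by 4.9 kcal/mol, both in electronic energy in the gas phase. Fourth, with the same functional on the other basis set, set against B3LYP-D3(BJ)/def2-SVP, ωB97X-D/def2-TZVP//B3LYP-D3(BJ)/def2-SVP raises the barrier, counted from the reactant at its lowest located minimum, by 3.6 kcal/mol, both in electronic energy in the gas phase.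

Now the barriers themselves, opened by the level of the optimisation and then in the same order. The barrier in electronic energy above the reactant at its lowest located minimum in the gas phase, always with the saddle point and the minima on both sides as optimised at B3LYP-D3(BJ)/def2-SVP, comes to 33.8 kcal/mol at B3LYP-D3(BJ)/def2-SVP, 35.9 kcal/mol at M06-2X/def2-TZVP, 36.5 kcal/mol at PBE0-D3(BJ)/def2-SVP, 38.7 kcal/mol at ωB97X-D/def2-SVP and 37.4 kcal/mol at ωB97X-D/def2-TZVP.

Last come the two ends of the step, the four-membered ring on the left and the open chain on the right. The calculation arrives at a reaction energy of -3.7 kcal/mol in electronic energy between the separate, relaxed molecules of the two sides at B3LYP-D3(BJ)/def2-SVP in the gas phase. The first single point yields a reaction energy of -3.9 kcal/mol in electronic energy between the separate, relaxed molecules of the two sides at M06-2X/def2-TZVP//B3LYP-D3(BJ)/def2-SVP in the gas phase. Next comes a reaction energy of 0.2 kcal/mol in electronic energy between the separate, relaxed molecules of the two sides at PBE0-D3(BJ)/def2-SVP//B3LYP-D3(BJ)/def2-SVP in the gas phase. The third single point brings a reaction energy of 0.1 kcal/mol in electronic energy between the separate, relaxed molecules of the two sides at ωB97X-D/def2-SVP//B3LYP-D3(BJ)/def2-SVP in the gas phase. The fourth ends on a reaction energy of -0.8 kcal/mol in electronic energy between the separate, relaxed molecules of the two sides at ωB97X-D/def2-TZVP//B3LYP-D3(BJ)/def2-SVP in the gas phase.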